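`COC(=O)[c:6]1[cH:4][cH:3]o[cH:1]1.FC(F)C[CH:2]=[O:5]`

Ring partner: C6 carries the ester group. C1, right beside it, is one of the two carbons bonded to the ring oxygen, and C3 is the other, with C4 between C3 and C6. C1 and C3 each carry one hydrogen. Other partner: C2 is double-bonded to O5 and carries one hydrogen, plus a methylene that leads to a carbon with two fluorines.

As drawn: `COC(=O)[c:6]1[cH:4][cH:3]o[cH:1]1.FC(F)C[CH:2]=[O:5]>>COC(=O)[C:6]1=[CH:4][C@@H:3]2O[C@H:1]1[C@@H:2](CC(F)F)[O:5]2`

The step drawn here, read from left to right, is a hetero-Diels-Alder reaction of a diene with a heterodienophile.

Reading the two sides, C1-C2 forms and C3-O5 forms. C2-O5 drops to a single bond, C1-C6 and C4-C3 each drop to a single bond, and C6-C4 rises to a double bond. At the saddle point the reacting atoms form a ring of six atoms, and its shape is exo.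

The saddle point and the minima on both sides were optimised at B3LYP-D3(BJ)/def2-SVP in the gas phase. Every other level here is a single point on those structures. How high is the barrier where the geometry was found? What does each other level give for the same structures? And what happens to the reaction energy, level by level?

Convention for these notes: what follows is electronic energy at B3LYP-D3(BJ)/def2-SVP in the gas phase, with each barrier counted from the separated molecules, wherever nothing else is named.

The geometry's own level has a 21.9 kcal/mol barrier in electronic energy above the separated molecules at B3LYP-D3(BJ)/def2-SVP in the gas phase. The first single point gives a 28.4 kcal/mol barrier in electronic energy above the separated molecules at B3LYP/def2-SVP//B3LYP-D3(BJ)/def2-SVP in the gas phase. The second gives a 25.0 kcal/mol barrier in electronic energy above the separated molecules at B3LYP-D3(BJ)/def2-TZVP//B3LYP-D3(BJ)/def2-SVP in the gas phase. Three further single points remain, one basis set after another. They start with a 22.1 kcal/mol barrier in electronic energy above the separated molecules at M06-2X/6-31G(d)//B3LYP-D3(BJ)/def2-SVP in the gas phase. Then comes a 24.0 kcal/mol barrier in electronic energy above the separated molecules at M06-2X/6-311+G(d,p)//B3LYP-D3(BJ)/def2-SVP in the gas phase. The series closes with a 25.4 kcal/mol barrier in electronic energy above the separated molecules at M06-2X/def2-TZVP//B3LYP-D3(BJ)/def2-SVP in the gas phase.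

Now the reaction energies, in the same order. The geometry's own level has a 3.0 kcal/mol reaction energy in electronic energy between the separate, relaxed molecules of the two sides at B3LYP-D3(BJ)/def2-SVP in the gas phase. The single points start with a 9.3 kcal/mol reaction energy in electronic energy between the separate, relaxed molecules of the two sides at B3LYP/def2-SVP//B3LYP-D3(BJ)/def2-SVP in the gas phase. Next comes a 7.1 kcal/mol reaction energy in electronic energy between the separate, relaxed molecules of the two sides at B3LYP-D3(BJ)/def2-TZVP//B3LYP-D3(BJ)/def2-SVP in the gas phase. The following entry is a -3.9 kcal/mol reaction energy in electronic energy between the separate, relaxed molecules of the two sides at M06-2X/6-31G(d)//B3LYP-D3(BJ)/def2-SVP in the gas phase. After it stands a -0.6 kcal/mol reaction energy in electronic energy between the separate, relaxed molecules of the two sides at M06-2X/6-311+G(d,p)//B3LYP-D3(BJ)/def2-SVP in the gas phase. The series closes with a 0.8 kcal/mol reaction energy in electronic energy between the separate, relaxed molecules of the two sides at M06-2X/def2-TZVP//B3LYP-D3(BJ)/def2-SVP in the gas phase.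

What separates each barrier from the geometry's own level? Going through the same order once again: from B3LYP-D3(BJ)/def2-SVP to B3LYP/def2-SVP//B3LYP-D3(BJ)/def2-SVP the barrier, counted from the separated molecules, rises by 6.5 kcal/mol; both barriers are in electronic energy in the gas phase. Then, from B3LYP-D3(BJ)/def2-SVP to B3LYP-D3(BJ)/def2-TZVP//B3LYP-D3(BJ)/def2-SVP the barrier, counted from the separated molecules, rises by 3.1 kcal/mol; both barriers are in electronic energy in the gas phase. For the next single point, from B3LYP-D3(BJ)/def2-SVP to M06-2X/6-31G(d)//B3LYP-D3(BJ)/def2-SVP the barrier, counted from the separated molecules, moves by 0.2 kcal/mol: the two values count as about the same; both barriers are in electronic energy in the gas phase. After that, from B3LYP-D3(BJ)/def2-SVP to M06-2X/6-311+G(d,p)//B3LYP-D3(BJ)/def2-SVP the barrier, counted from the separated molecules, rises by 2.1 kcal/mol; both barriers are in electronic energy in the gas phase. Finally, from B3LYP-D3(BJ)/def2-SVP to M06-2X/def2-TZVP//B3LYP-D3(BJ)/def2-SVP the barrier, counted from the separated molecules, rises by 3.5 kcal/mol; both barriers are in electronic energy in the gas phase.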